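The question is which bonds change in `FC(F)[C:6]1=[CH:3][CH2:2][S:5][CH:1]=[CH:8]1>>FC(F)/[C:6]([CH:3]=[CH2:2])=[CH:8]/[CH:1]=[S:5]`, and between which labelled atoms.

A difluoromethyl group sits on C6, a ring carbon two bonds from C2 and two bonds from C1. C2 is a methylene group, and C1, C3 and C8 carry one hydrogen each.

As drawn, from left to right, this step is a six-electron ring opening of a 2H-thiopyran, in which the bond from sulfur to the saturated ring carbon breaks, to an open-chain thiocarbonyl compound with a cis middle double bond.

The reactant is a six-membered ring of five carbon atoms and one sulfur atom. The product is a chain with S5 at one end and a methylene end at C2. S5-C2 breaks, and no new pair of atoms becomes bonded. C2-C3 rises to a double bond, C3-C6 drops to a single bond, C6-C8 rises to a double bond, C8-C1 drops to a single bond, and S5-C1 rises to a double bond. Sulfur ends with one double bond to carbon in place of two single bonds to carbon.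

Throughout this class one molecule becomes another; for both reaction energies the reactant side's energy is taken off the product side's: a difference between the reactant and the product, each at its lowest located minimum; the level is B3LYP-D3(BJ)/def2-SVP in the gas phase, for geometries and harmonic frequencies too. For this step the calculation gives a reaction energy of 16.2 kcal/mol in electronic energy and of 15.1 kcal/mol with zero-point energy: its correction is -1.1 kcal/mol. Zero-point energy is what vibrations hold even at absolute zero; as many molecules leave as entered, and what changes is how stiff the vibrations are. Whatever the class, over 14,077 computed steps in which one molecule becomes another, the largest with 26 non-hydrogen atoms, the middle one of the corrections is 0.0 kcal/mol; four in five stay between -0.9 kcal/mol and +1.8 kcal/mol; for any such step of a class not counted here the electronic reaction energy stands as the estimate; margin 1.8 kcal/mol. Among 290 counted steps of this class the median correction is -1.0 kcal/mol; -1.2 kcal/mol to -0.8 kcal/mol holds four in five; the step told here stands inside that range. For a further step of the class: take 1.0 kcal/mol off its electronic reaction energy to obtain the one with zero-point energy; margin 0.2 kcal/mol (how far that range reaches from its median); it is the correction's spread that the margin measures: how accurate the reaction energy is at this level is another matter. This step by the coarser rule: 16.2 kcal/mol unchanged, against 15.1 kcal/mol from the calculation, a gap of 1.1 kcal/mol, inside that rule's margin of 1.8 kcal/mol. The class's rule on this step: 16.2 kcal/mol less 1.0 kcal/mol gives 15.2 kcal/mol, 0.1 kcal/mol from the computed 15.1 kcal/mol, inside the class's margin of 0.2 kcal/mol; of the two the class's rule lands nearer.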